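How does this six-membered ring with sulfur in it come apart, and how high is the climb?

Let us take it slowly and start from the drawing: `C[Si](C)(C)C[C:5]1=[CH:2][CH2:9][O:7][S@:6](=O)[CH2:3]1>>C[Si](C)(C)C[C:5]([CH:2]=[CH2:9])=[CH2:3].O=[S:6]=[O:7]`. On the left stands one ring of six atoms, which reads C5, C2, C9, O7, S6, C3 in turn. C5 carries the trimethylsilylmethyl group and is joined by a double bond to C2, which bears one hydrogen. C2 leads to the methylene carbon C9, and C9 is bonded to the ring oxygen O7. O7 is bonded to the sulfur S6, which also holds a second oxygen outside the ring. S6 is bonded to C3, a second methylene carbon, and C3 is bonded back to C5. The trimethylsilylmethyl group thus sits next to both C2 and C3, and none of its own bonds changes as drawn. On the right stand a chain of four carbons with two double bonds, still carrying that group on C5, and a free molecule of sulfur dioxide.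

As drawn, from left to right, this step is a retro-hetero-Diels-Alder loss of sulfur dioxide from a sultine to a diene.

Now count the changes. Two bonds break: C3-S6 and C9-O7. C3-C5 rises to a double bond. C2-C9 rises to a double bond. C5-C2 drops to a single bond. O7-S6 rises to a double bond. C3 and C9 are the two methylene ends of the chain on the right, and S6 keeps both of its oxygens.

That leaves three questions for the calculation. Where along the path does the transition state lie? How high is it? And do C3-S6 and C9-O7 change together or one after the other?

We need two conventions for the answers. For the energies, barriers are counted from the minimum at the reactant end of the path; unless something else is named they are given in electronic energy, in the gas phase, at B3LYP-D3(BJ)/def2-SVP. For the bonds, the charges are IAO charges and the bond orders are of Wiberg's kind, in the IAO basis.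

Now walk along the path from the reactant end, and keep your eye on the two bonds that break, the carbon-sulfur bond and the carbon-oxygen bond. 24% into the stretch of the path in which the bonds change, the electronic energy at B3LYP-D3(BJ)/def2-SVP in the gas phase stands at 12.6 kcal/mol above the minimum at the reactant end of the path; C3-S6 is 2.12 Å long (bond order 0.62), C9-O7 is 1.79 Å long (0.63).

Next comes the saddle point, the top of the climb. The transition state lies at 42% of the stretch of the path in which the bonds change, and judged by how far the bond changes have come, the transition state is central. The climb to that saddle point comes out as a barrier in electronic energy above the minimum at the reactant end of the path at B3LYP-D3(BJ)/def2-SVP in the gas phase that comes to 15.9 kcal/mol. Beside it stands a barrier in electronic energy above the minimum at the reactant end of the path at ωB97M-V/def2-TZVP//B3LYP-D3(BJ)/def2-SVP in the gas phase that comes to 21.0 kcal/mol.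

Now the third question, on the two bonds that break. Each has its own mark on the path: C3-S6 reaches half of its change at 44% of the stretch of the path in which the bonds change, and C9-O7 reaches half of its change at 35% of that stretch. As for the course of the changes, along the path the bonds change in one stage.

Go on past the saddle point and look at the same two bonds again. 99% into the stretch of the path in which the bonds change, the electronic energy at B3LYP-D3(BJ)/def2-SVP in the gas phase stands at 8.2 kcal/mol above the minimum at the reactant end of the path; C3-S6 is 2.65 Å long (bond order 0.15), C9-O7 is 2.64 Å long (0.05). For the step as a whole the calculation gives a 6.9 kcal/mol reaction energy in electronic energy between the minima at the two ends of the path at B3LYP-D3(BJ)/def2-SVP in the gas phase.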